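When people quote the barrier of this step, which number do they actually mean?

Good question, and the place to begin is the drawing: `[CH:3]#[N+:2][CH2-:9].CC(C)[C:7]1=[CH:4]CCC1>>CC(C)[C@:7]12CCC[C@H:4]1[CH2:9][N:2]=[CH:3]2`. In the first molecule C3 carries one hydrogen and is triply bonded to N2, which bears the formal positive charge. N2 is also bonded to C9, a methylene end with the formal negative charge. In the second molecule a double bond joins C7 and C4. C7 carries the isopropyl group, and C4 carries one hydrogen. That double bond lies in a five-membered carbon ring.

Now compare the two sides of the arrow. C3-C7 is a new bond and C9-C4 is a new bond, so two bonds form in this step and a second ring closes onto the first. C7-C4 drops to a single bond. The isopropyl group stays on C7, and the product carries a carbon-nitrogen double bond.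

The step drawn here, read from left to right, is a 1,3-dipolar cycloaddition of a nitrile ylide to an alkene.

That settles which atoms take part. What remains open concerns one saddle point. How high does it stand? Is that height one number or several? What becomes of it when the geometries stay and the method for the energy is exchanged? And where does the path end?

A height means something once its terms are fixed: unless something else is named, an energy here is an electronic energy at ωB97M-V/def2-TZVP on geometries from B3LYP-D3(BJ)/def2-SVP in the gas phase and a barrier is counted from the separated molecules. Counted that way, the step has a barrier of 9.4 kcal/mol at ωB97M-V/def2-TZVP//B3LYP-D3(BJ)/def2-SVP in the gas phase, in electronic energy, above the separated molecules.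

Now keep the structures and exchange only the level. One set of structures, the saddle point and the minima on both sides as optimised at B3LYP-D3(BJ)/def2-SVP, gives a barrier in electronic energy above the separated molecules in the gas phase of 6.5 kcal/mol at B3LYP-D3(BJ)/def2-SVP, 8.1 kcal/mol at M06-2X/6-311+G(d,p), 5.9 kcal/mol at PBE0-D3(BJ)/def2-SVP, 9.3 kcal/mol at ωB97X-D/6-311+G(d,p) and 9.4 kcal/mol at ωB97M-V/def2-TZVP.

Each of these values can be read against the level that supplied the geometries. First, in electronic energy in the gas phase, the change from B3LYP-D3(BJ)/def2-SVP to M06-2X/6-311+G(d,p)//B3LYP-D3(BJ)/def2-SVP raises the barrier, counted from the separated molecules, by 1.6 kcal/mol. Second, in electronic energy in the gas phase, the change from B3LYP-D3(BJ)/def2-SVP to ωB97X-D/6-311+G(d,p)//B3LYP-D3(BJ)/def2-SVP raises the barrier, counted from the separated molecules, by 2.8 kcal/mol. Third, in electronic energy in the gas phase, the change from B3LYP-D3(BJ)/def2-SVP to PBE0-D3(BJ)/def2-SVP//B3LYP-D3(BJ)/def2-SVP moves the barrier, counted from the separated molecules, by 0.6 kcal/mol: the two values count as about the same.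

That leaves the end of the path, the bicyclic product `CC(C)[C@@]12C=NC[C@@H]1CCC2`. The step has a -71.2 kcal/mol reaction energy at ωB97M-V/def2-TZVP//B3LYP-D3(BJ)/def2-SVP in the gas phase, in electronic energy, between the minima at the two ends of the path. The same step has a -63.5 kcal/mol reaction energy at B3LYP-D3(BJ)/def2-SVP in the gas phase, in electronic energy, between the minima at the two ends of the path.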